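`C=C/[CH:1]=[CH:4]\[CH:6]=[CH:3]/[CH2:9]C(F)(F)F>>C=C[CH2:1]/[CH:4]=[CH:6]\[CH:3]=[CH:9]\C(F)(F)F`

`C=C/[CH:1]=[CH:4]\[CH:6]=[CH:3]/[CH2:9]c1ccoc1>>C=C[CH2:1]/[CH:4]=[CH:6]\[CH:3]=[CH:9]\c1ccoc1`

The two reactions shown share their class: either one, taken from left to right as drawn, is a [1,5]-sigmatropic hydrogen shift.

One change separates the two structures: on C9 the trifluoromethyl member carries a trifluoromethyl group, and the 3-furyl member carries a 3-furyl group, bonded through a ring carbon. Note for later: the rest of the atoms and labels line up one to one, so one account covers both members. Left-hand side of each: an open-chain triene, running from a vinyl end through C1, C4, C6 and C3 to C9, a methylene carbon holding H9 and the group. Right-hand side: an isomer on the same carbon chain, now with a methylene carbon at C1, between the vinyl end and a diene stretching from C4 to C9. What's new and what's gone: H9-C1 is the new bond, and H9-C9 is lost. C9-C3 and C6-C4 each rise to a double bond; C3-C6 and C4-C1 each drop to a single bond. Where the group sits: directly on C9 on both sides, so on an atom whose bonds change. On the left, that atom holds H9; on the right, it is a double-bonded carbon at the end of the diene.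

The four reaction energies are electronic energies, computed for the gas phase; the four numbers rest on the structures optimised at B3LYP-D3(BJ)/def2-SVP; two reaction energies within 1.0 kcal/mol of each other are too close to call; otherwise the more negative one is named as the lower; both reaction energies are defined alike: the difference between the reactant and the product, each at its lowest located minimum, with the left-hand side subtracted.

At B3LYP/def2-SVP the trifluoromethyl member shows a reaction energy of 7.6 kcal/mol, the 3-furyl member one of -0.5 kcal/mol, so that the 3-furyl member lies 8.1 kcal/mol lower.

For the reaction energy at B3LYP-D3(BJ)/def2-SVP the calculation returns 7.8 kcal/mol for the trifluoromethyl member and 0.1 kcal/mol for the 3-furyl member: a difference of 7.7 kcal/mol, and the 3-furyl member lies lower.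

The 3-furyl member's reaction energy less the trifluoromethyl member's equals the energy of an exchange on paper, in which the 3-furyl member's reaction runs forwards and the trifluoromethyl member's backwards.

From B3LYP/def2-SVP to B3LYP-D3(BJ)/def2-SVP, +0.2 kcal/mol is the shift of the trifluoromethyl member's reaction energy and +0.6 kcal/mol that of the 3-furyl member's; that takes the difference from -8.1 kcal/mol to -7.7 kcal/mol: a change of 0.4 kcal/mol.

For 243 counted pairs from 139 reactions of the class, by size, reaction energies shift by 0.7 kcal/mol in the median and differences change by 0.4 kcal/mol; eight in ten differences change by no more than 1.1 kcal/mol; for the 134 pairs that can be ranked at B3LYP/def2-SVP, the ranking at B3LYP-D3(BJ)/def2-SVP is the same in 117, reversed in 2 and too close to call in 15; this pair was itself counted for the class.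

For one more pair from the class, take the difference at B3LYP-D3(BJ)/def2-SVP to be its value at B3LYP/def2-SVP: within 1.1 kcal/mol of that value eight times out of ten; the ranking is kept in 117 of 134 ranked pairs; one reaction energy alone shifts by 0.7 kcal/mol in the median, more than the 0.4 kcal/mol of a difference but short of double; the accuracy of either level is not what these counts test.

This pair: a change of 0.4 kcal/mol in the difference, within the 1.1 kcal/mol that covers eight pairs in ten; the 3-furyl member stays the lower member, at B3LYP/def2-SVP and at B3LYP-D3(BJ)/def2-SVP.

How often such an estimate holds was counted on some computed cases of the class; for further cases it may hold less often.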